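Begin at the reactant end of the path, before any bond has started to change. On the board you have the step as drawn: `C[C:8]1=[C:7](Br)[O:1][C:6](=[O:5])[C:10]1=[O:4]>>C[C:8]([C:7](Br)=[O:1])=[C:10]=[O:4].[C-:6]#[O+:5]`. The molecule at that end is `CC1=C(Br)OC(=O)C1=O`.

The step drawn here, read from left to right, is a loss of carbon monoxide from a furan-2,3-dione to an alpha-oxoketene.

What exactly are you looking at? Walk around the ring: C8, C7, O1, C6, C10 and back to C8, five ring atoms in all, four of them carbon and one oxygen. C7 and C8 share the ring's carbon-carbon double bond. C7 carries a bromine atom, and C8 carries a methyl group. O1 is the ring oxygen, bonded to C7 on one side and to C6 on the other. C6 bears the carbonyl oxygen O5, C10 bears the carbonyl oxygen O4, and C6 and C10 are bonded directly to each other, so the two carbonyl groups stand side by side.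

Which bonds break? Two of them: O1-C6 and C6-C10. Both belong to the same carbon, C6, and they are its only two ring bonds. So C6 leaves the ring with O5 as the small product, `[C-:6]#[O+:5]`. Which bonds form between atoms that were apart? None is drawn; every other change is a change of order along bonds that are already there. O1-C7 rises to a double bond, so O1 is now a carbonyl oxygen on C7. C8-C7 drops to a single bond. C10-C8 rises to a double bond. C6-O5 goes from the double bond drawn in the ring to the triple bond drawn in the small product. C10-O4 is drawn as a double bond on both sides of the arrow.

What remains of the ring? An open chain, `C[C:8](=[C:10]=[O:4])[C:7](=[O:1])Br`. In it C10 is bonded to C8 and O4, and O1 is bonded to C7 alone. C7 holds its bromine atom, and C8 holds its methyl group. Where do these two groups sit relative to the breaking bonds? The bromine atom stands on C7, the neighbour of O1, and the methyl group stands on C8, the neighbour of C10. C6 itself carries O5 and no other group.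

Energies are electronic, at B3LYP-D3(BJ)/def2-SVP in the gas phase, counted from the minimum at the reactant end of the path; how far a bond has come means the share made of its change in Wiberg bond order between the path's two ends.

The barrier comes to 21.6 kcal/mol, the reaction energy to +8.8 kcal/mol.

The saddle point has O1-C6 at 2.17 Å (bond order 0.17) and C6-C10 at 1.97 Å (bond order 0.43).

The 158 steps of its class, computed alike, have a median of 69% for how far the two breaking bonds have come at the saddle point, and eight of ten lie between 65% and 74%; here it is 67% on the mean: this step lies inside that span.

Cut in two at their median reaction energy, +18.8 kcal/mol, these steps part so: the less uphill half has its saddle points at a median of 67%, the other half at 72%: in this class the bonds have come less far at the saddle points of the less uphill steps; this step is of the less uphill half.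

Beside two other classes computed alike, from the most downhill on, each with its median reaction energy and the median of how far the bonds have come at its saddle points: 166 steps of the kind an intramolecular Diels-Alder reaction: -36.3 kcal/mol, 35%; 174 steps of the kind a 6 pi electrocyclic ring closure: -22.7 kcal/mol, 40%; this step's own class, 158 steps: +18.8 kcal/mol, 69%.

Over the steps of this step's class the bond in O1-C6's place is the further along at the saddle point in 78 of every 100, the one in C6-C10's place in 0; in 22 the two are level or no call can be made; in this step O1-C6 is the further along.

In this step's class the bonds have come within 5 points of the class's median in eight of ten or more of the steps: so much to allow for on a next step of the class; less far the less uphill that next step is.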